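Put the two structures on the board and read them before anything else. On one side you have `Cc1cccc([C:8]#[N+:2][S-:5])c1`: C8 carries the aromatic ring with its methyl group, N2 stands in the middle, and S5 at the other end carries nothing at all. On the other side you have `OC[C:1]#[CH:6]`: C1 carries the hydroxymethyl group and C6 carries only a hydrogen.

So what can these two do? Each of C8 and S5 must bond to one alkyne carbon, and you can pair them in two ways. The substituted carbon at sulfur path forms C8-C6 and S5-C1, and it leads to `Cc1cccc(-[c:8]2[cH:6][c:1](CO)[s:5][n:2]2)c1`. The substituted carbon at carbon path forms C8-C1 and S5-C6, and it leads to `Cc1cccc(-[c:8]2[n:2][s:5][cH:6][c:1]2CO)c1`. Each product holds a five-membered ring. In the one product the hydroxymethyl group sits on the ring carbon bound to sulfur; in the other it sits on the ring carbon bound to C8.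

Which pairing would you pick from the drawings alone? The forecaster reasoned that C8 would have to bond to C1 on the substituted carbon at carbon path. The aryl group and the hydroxymethyl group would then stand on adjacent forming ring atoms and get in each other's way, whereas the bare sulfur should reach C1 with no such penalty. The forecaster argued that the sulfur end should have the larger coefficient in the occupied frontier orbital of the dipole. It reasoned that the empty frontier orbital of the alkyne should have its larger coefficient on C1, and that matching large with large would again favour S5-C1. The forecaster expected that the substituted carbon at sulfur path would have the lower barrier, and it guessed a gap of definite size between the two paths.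

Now the energies: barriers are counted from the separated molecules; unless something else is named they are given in electronic energy, in the gas phase, at ωB97M-V/def2-TZVP//B3LYP-D3(BJ)/def2-SVP. The blind forecast that the substituted carbon at sulfur path would have the lower barrier holds: the barrier in electronic energy above the separated molecules at ωB97M-V/def2-TZVP//B3LYP-D3(BJ)/def2-SVP in the gas phase on the substituted carbon at sulfur path, 9.5 kcal/mol, is lower than that on the substituted carbon at carbon path, 10.7 kcal/mol. As for the gap itself, the blind forecast of 2.0 kcal/mol for the gap by which the substituted carbon at sulfur path would lie below the other, both barriers taken in electronic energy above the separated molecules at ωB97M-V/def2-TZVP//B3LYP-D3(BJ)/def2-SVP in the gas phase, came out 0.8 kcal/mol too large, which counts as a hit.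

Next, take a look inside the transition states, and note that by bond order is meant the Wiberg bond order in the IAO basis, at B3LYP-D3(BJ)/def2-SVP. Take the new bonds one path at a time: C8-C6 stands at 20% of its change in bond order at the transition state of the substituted carbon at sulfur path, and S5-C1 stands at 17% of its change in bond order. The rival path shows its own pair: C8-C1 stands at 19% of its change in bond order at the transition state of the substituted carbon at carbon path, and S5-C6 stands at 21% of its change in bond order. At the transition state of the substituted carbon at carbon path, S5-C6 and C8-C1 are about equally far along. Where do these saddle points stand on the way from reactants to products? The transition state is early in both paths. And how do the two compare as a whole? The two paths are about the same in the mean share of their change in bond order that the two forming bonds have made and the synchronicity, all at the transition state.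

Set the two barriers side by side once more. The substituted carbon at sulfur path is favoured over the substituted carbon at carbon path, of the paths computed, and the barrier in electronic energy above the separated molecules at ωB97M-V/def2-TZVP//B3LYP-D3(BJ)/def2-SVP in the gas phase of the substituted carbon at carbon path lies 1.2 kcal/mol above that of the substituted carbon at sulfur path.

What about the two products? The reaction energy in electronic energy between the separate, relaxed molecules of the two sides at ωB97M-V/def2-TZVP//B3LYP-D3(BJ)/def2-SVP in the gas phase on the substituted carbon at sulfur path, -86.6 kcal/mol, and that on the substituted carbon at carbon path, -86.7 kcal/mol, are about the same.

One last comparison, with the barriers taken at the level of the geometries: the barrier in electronic energy above the separated molecules at B3LYP-D3(BJ)/def2-SVP in the gas phase on the substituted carbon at carbon path, 7.1 kcal/mol, is higher than that on the substituted carbon at sulfur path, 5.4 kcal/mol.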